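Look first at what sits on the reacting atoms. The dipole `[CH:8]#[N+:7][NH-:5]` is a chain of three atoms, C8, N7 and N5; C8 and N5 each carry one hydrogen, and the drawn charges stand on N7 and N5. The alkene `[CH2:9]=[C:4](C)COC` has a bare methylene end, C9, while C4 carries a methyl group and a methoxymethyl group. What has to happen? C8-C9 forms and N5-C4 forms, and the product `COC[C@@:4]1(C)[CH2:9][CH:8]=[N:7][NH:5]1` is a ring of five atoms in which C4 has four different neighbours.

How high would you put the climb from the structures alone? The forecaster reasoned that the dipole is very reactive and high in energy, with weak pi bonding. It expected a barrier a shade over that of an unsubstituted alkene, and it thought that the two groups on C4 would cost something. The forecaster argued that two weak pi bonds would be traded for two strong sigma bonds, so it expected a great release of energy. It thought that a stabilised alkene and the new quaternary centre should take a little of that release away.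

Now you need a convention: barriers are counted from the separated molecules; unless something else is named they are given in electronic energy, in the gas phase, at ωB97M-V/def2-TZVP//B3LYP-D3(BJ)/def2-SVP. For this saddle point the calculation finds a barrier of 8.3 kcal/mol in electronic energy above the separated molecules at ωB97M-V/def2-TZVP//B3LYP-D3(BJ)/def2-SVP in the gas phase. On the height of the climb, the blind forecast of 8.0 kcal/mol for the barrier in electronic energy above the separated molecules at ωB97M-V/def2-TZVP//B3LYP-D3(BJ)/def2-SVP in the gas phase lies 0.3 kcal/mol under the calculated value and counts as a hit. And the energy of the whole step? The blind forecast of -55.0 kcal/mol for the reaction energy in electronic energy between the separate, relaxed molecules of the two sides at ωB97M-V/def2-TZVP//B3LYP-D3(BJ)/def2-SVP in the gas phase lies 15.3 kcal/mol over the calculated value.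

From where else can you count? The two partners form a complex on their way to the saddle point, and from there you get a barrier of 11.6 kcal/mol in electronic energy above the complex of the two partners at ωB97M-V/def2-TZVP//B3LYP-D3(BJ)/def2-SVP in the gas phase. At the level of the geometry itself, counted from the complex of the two partners the barrier in electronic energy at B3LYP-D3(BJ)/def2-SVP in the gas phase is 4.7 kcal/mol higher than counted from the separated molecules. Keep basis-set superposition in mind: with a double-zeta basis, partners that sit close use each other's basis functions, so the complex and the saddle point both come out a few kcal/mol too low relative to the separated molecules.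

What do the same geometries give at the other levels? Set side by side, the barrier in electronic energy above the separated molecules in the gas phase, always with the saddle point and the minima on both sides as optimised at B3LYP-D3(BJ)/def2-SVP, comes to 4.7 kcal/mol at B3LYP-D3(BJ)/def2-SVP, 9.6 kcal/mol at B3LYP/6-31G(d), 3.6 kcal/mol at B3LYP-D3(BJ)/6-31G(d) and 8.3 kcal/mol at ωB97M-V/def2-TZVP. Against the geometry's own level, going from B3LYP-D3(BJ)/def2-SVP to B3LYP/6-31G(d)//B3LYP-D3(BJ)/def2-SVP, in electronic energy in the gas phase, raises the barrier, counted from the separated molecules, by 4.9 kcal/mol. For the remaining one, going from B3LYP-D3(BJ)/def2-SVP to B3LYP-D3(BJ)/6-31G(d)//B3LYP-D3(BJ)/def2-SVP, in electronic energy in the gas phase, lowers the barrier, counted from the separated molecules, by 1.1 kcal/mol.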